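On the left, `C[C:8](C)=[N+:5]=[N-:9]` is a diazo compound with two methyl groups on C8; C8 is double-bonded to N5, which carries the formal plus charge, and N9 at the end of the chain carries the formal minus charge. Beside it, `COC(=O)C[C:6]#[C:7]C` is an alkyne and a methyl ester: C7 carries a methyl group, and C6 carries a methylene group that stands between the alkyne and the ester carbonyl. On the right stands one molecule, `COC(=O)C[C:6]1=[C:7](C)[N:9]=[N:5][C:8]1(C)C`.

The step drawn here, read from left to right, is a 1,3-dipolar cycloaddition of a diazo compound to an alkyne.

Two new bonds appear on the product side. C8-C6 forms between the carbon that bears the two methyl groups and the alkyne carbon that bears the methylene group. N9-C7 forms between the end nitrogen and the alkyne carbon that bears the methyl group. The product holds a five-membered ring of three carbons and two nitrogens. No bond breaks as drawn. C8-N5 drops to a single bond, and the triple bond C6-C7 is a double bond in the ring. C8 ends up as a ring carbon with four single bonds and no hydrogen. The formal charges on N5 and N9 are gone, and the product is drawn as a neutral molecule with no charged atoms.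

In this class two molecules become one; the geometries, the harmonic frequencies and the energies all come from one level, B3LYP-D3(BJ)/def2-SVP in the gas phase; each reaction energy is the difference between the separate, relaxed molecules of the two sides: what the product side has, less what the reactant side has. For this step the calculation gives a reaction energy of -57.7 kcal/mol in electronic energy and of -52.7 kcal/mol with zero-point energy: its correction is +5.0 kcal/mol. Every vibration keeps some energy even at absolute zero, its zero-point energy; one molecule made from two has more vibrations than the two had together. Across all classes, over 22,029 computed steps in which two molecules become one (none larger than 28 non-hydrogen atoms), the corrections have their median at +4.5 kcal/mol; +3.4 kcal/mol to +5.6 kcal/mol holds four in five; so a step of no known class is estimated by its electronic reaction energy plus 4.5 kcal/mol, with 1.1 kcal/mol as the margin. That count is mostly of cycloadditions, though, and a whole class of any kind can lie outside its margin. Counting this class alone, 479 steps give a median correction of +4.5 kcal/mol, four in five between +3.7 kcal/mol and +5.4 kcal/mol; this step lies inside that range. The reaction energy with zero-point energy of a further step of this class is estimated by its electronic reaction energy plus 4.5 kcal/mol, the margin being 0.9 kcal/mol, as far as that range reaches from the median; it is the correction's spread that the margin measures: how accurate the reaction energy is at this level is another matter. This step by the coarser rule: -53.2 kcal/mol, against -52.7 kcal/mol from the calculation, a gap of 0.5 kcal/mol, inside that rule's margin of 1.1 kcal/mol. The class's rule yields -57.7 kcal/mol plus 4.5 kcal/mol, that is -53.2 kcal/mol, and leaves 0.5 kcal/mol to the computed -52.7 kcal/mol: inside the class's margin of 0.9 kcal/mol; the two estimates are equally close.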